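At the saddle point of `O=C(C(F)(F)F)/[CH:9]=[S+:3]/[O-:6].CCOC[C:7]#[CH:2]>>CCOC[C:7]1=[CH:2][O:6][S:3][C@H:9]1C(=O)C(F)(F)F`, the reacting atoms C9, S3, O6, C2 and C7 form a ring of five atoms. The step drawn here, read from left to right, is a 1,3-dipolar cycloaddition of a sulfine (a thiocarbonyl oxide) to an alkyne. This sulfine has two forms, and this step starts from the one with the larger group on carbon across from the oxygen; its barrier and reaction energy count from that form alone. In the sulfine, C9 carries a hydrogen and a carbonyl group bearing the trifluoromethyl group, S3 has a formal positive charge, and O6 has a formal negative charge. In the alkyne, C7 carries the ethoxymethyl group and C2 carries a hydrogen. Two bonds form, C9-C7 and O6-C2. C9-S3 drops to a single bond, and C7-C2 is drawn as a triple bond on the left and as a double bond on the right. In the transition state, the carbonyl group on C9 is s-trans to the reacting C9-S3 double bond.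

The saddle point and the minima on both sides were optimised at B3LYP-D3(BJ)/def2-SVP, and every other level named here is a single point on those geometries. How high is the barrier to making C9-C7 and O6-C2, and how far does that number differ from level to level? What does the dispersion term contribute? The setting, unless another is named: electronic energy, B3LYP-D3(BJ)/def2-SVP, the gas phase, with a barrier measured from the separated molecules.

The dispersion term comes first: at B3LYP-D3(BJ)/def2-SVP, in electronic energy, the D3(BJ) dispersion term lowers the barrier, counted from the separated molecules, by 10.4 kcal/mol. On the same basis set, in electronic energy in the gas phase, the change from B3LYP-D3(BJ)/def2-SVP to PBE0-D3(BJ)/def2-SVP//B3LYP-D3(BJ)/def2-SVP moves the barrier, counted from the separated molecules, by 0.0 kcal/mol: the two values count as about the same. The next single point also uses that basis set: in electronic energy in the gas phase, the change from B3LYP-D3(BJ)/def2-SVP to ωB97X-D/def2-SVP//B3LYP-D3(BJ)/def2-SVP raises the barrier, counted from the separated molecules, by 6.2 kcal/mol. With a change of basis set as well, in electronic energy in the gas phase, the change from B3LYP-D3(BJ)/def2-SVP to M06-2X/def2-TZVP//B3LYP-D3(BJ)/def2-SVP raises the barrier, counted from the separated molecules, by 12.0 kcal/mol.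

The barriers themselves come next, in the same order of levels. The level of the geometry gives a barrier of 8.2 kcal/mol above the separated molecules, in electronic energy at B3LYP-D3(BJ)/def2-SVP in the gas phase. With the dispersion term left out, the saddle point stands at a barrier of 18.6 kcal/mol above the separated molecules, in electronic energy at B3LYP/def2-SVP//B3LYP-D3(BJ)/def2-SVP in the gas phase. The first of the other single points yields a barrier of 8.2 kcal/mol above the separated molecules, in electronic energy at PBE0-D3(BJ)/def2-SVP//B3LYP-D3(BJ)/def2-SVP in the gas phase. The second brings a barrier of 14.4 kcal/mol above the separated molecules, in electronic energy at ωB97X-D/def2-SVP//B3LYP-D3(BJ)/def2-SVP in the gas phase. The one with the change of basis set gives a barrier of 20.2 kcal/mol above the separated molecules, in electronic energy at M06-2X/def2-TZVP//B3LYP-D3(BJ)/def2-SVP in the gas phase.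

What of the other end of the step, where the two molecules have become the ring product? The level of the geometry gives a -69.5 kcal/mol reaction energy between the separate, relaxed molecules of the two sides, in electronic energy at B3LYP-D3(BJ)/def2-SVP in the gas phase. With the dispersion term left out, the step has a -59.3 kcal/mol reaction energy between the separate, relaxed molecules of the two sides, in electronic energy at B3LYP/def2-SVP//B3LYP-D3(BJ)/def2-SVP in the gas phase. The first of the other single points yields a -76.7 kcal/mol reaction energy between the separate, relaxed molecules of the two sides, in electronic energy at PBE0-D3(BJ)/def2-SVP//B3LYP-D3(BJ)/def2-SVP in the gas phase. The second brings a -74.0 kcal/mol reaction energy between the separate, relaxed molecules of the two sides, in electronic energy at ωB97X-D/def2-SVP//B3LYP-D3(BJ)/def2-SVP in the gas phase. The one with the change of basis set gives a -56.3 kcal/mol reaction energy between the separate, relaxed molecules of the two sides, in electronic energy at M06-2X/def2-TZVP//B3LYP-D3(BJ)/def2-SVP in the gas phase.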